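Bonds to make, as drawn in `CCC(=O)[N-:2][N+:9](C)=[CH2:5].C[C:6]#[C:4]CO>>CCC(=O)[N:2]1[N:9](C)[CH2:5][C:6](C)=[C:4]1CO`: C5-C6 and N2-C4. As drawn, from left to right, this step is a 1,3-dipolar cycloaddition of an azomethine imine to an alkyne. The azomethine imine `[CH2:5]=[N+:9](C)[N-:2]C(=O)CC` is a chain of three atoms, C5, N9 and N2. C5 is a methylene end, double-bonded to N9. N9 bears the formal positive charge and a methyl group. N2 bears the formal negative charge and a propanoyl group, joined through its carbonyl carbon. The alkyne `C[C:6]#[C:4]CO` has C6 and C4 as its two triple-bonded carbons. C6 bears a methyl group, and C4 bears a hydroxymethyl group. The new bond at N2 ends on C4, the carbon with the hydroxymethyl group, and the new bond at C5 ends on C6, the carbon with the methyl group. No atom leaves either partner, and two molecules become one. The product side is one neutral molecule, `CCC(=O)[N:2]1[C:4](CO)=[C:6](C)[CH2:5][N:9]1C`, a five-membered ring of N2, N9, C5, C6 and C4. C5-N9 drops to a single bond, and both formal charges are gone. C6-C4, a triple bond in the alkyne, stands as a double bond in the product. N2, bonded to the carbonyl carbon, is now an amide nitrogen. Electronic energies in the gas phase are used throughout; both levels are run on one set of geometries, from B3LYP-D3(BJ)/def2-SVP; by reaction energy is meant the difference between the separate, relaxed molecules of the two sides. At B3LYP-D3(BJ)/def2-SVP this step's reaction energy is -69.8 kcal/mol; at ωB97M-V/def2-TZVP it is -67.4 kcal/mol; that is a shift of +2.4 kcal/mol. In this class, with 137 steps counted, the shift has its median at +1.7 kcal/mol; +0.7 kcal/mol to +2.8 kcal/mol holds eight of ten; this step, one of those counted, lies inside that span. On a further step of the class, the estimate of the reaction energy at ωB97M-V/def2-TZVP is the value at B3LYP-D3(BJ)/def2-SVP plus 1.7 kcal/mol, give or take 1.1 kcal/mol (how far the span above reaches from its median); the margin tells how well the one level can stand in for the other in this class, not how accurate either is. On this step: -69.8 kcal/mol plus 1.7 kcal/mol gives -68.1 kcal/mol; at ωB97M-V/def2-TZVP the calculation gives -67.4 kcal/mol, a gap of 0.7 kcal/mol, inside the margin.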